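`[CH2:2]=[O+:8][O-:1].CCC(CC)C[OH:9]`

The bonds to make are C2-O9 and O1-H9 and the bond to break is O9-H9, in the reaction `[CH2:2]=[O+:8][O-:1].CCC(CC)C[OH:9]>>CCC(CC)C[O:9][CH2:2][O:8][OH:1]`. On the left stands `[CH2:2]=[O+:8][O-:1]`, in which C2 is doubly bonded to O8. O8 carries the positive formal charge and the terminal O1 carries the negative one. Beside it stands the alcohol `CCC(CC)C[OH:9]`, whose O9 holds H9 and a methylene carbon, and that methylene carbon leads to a carbon bearing two ethyl groups.

On the right stands `CCC(CC)C[O:9][CH2:2][O:8][OH:1]`, a chain in which O9 is bonded to C2, C2 to O8, O8 to O1, and O1 to the former H9. So H9 moves from O9 to O1, and C2 takes up O9 as a new neighbour. O8 stays between C2 and O1 in both structures. C2-O8 drops to a single bond, and the two formal charges are gone. The two ethyl groups and the methylene carbon keep their bonds as drawn. As drawn, from left to right, this step is an addition of the O-H bond of a single water or alcohol molecule across a carbonyl oxide, computed in the gas phase.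

Two conventions serve from here on. What follows is electronic energy at B3LYP-D3(BJ)/def2-SVP in the gas phase, with each barrier counted from the complex of the two partners, wherever nothing else is named. Further, by bond order is meant the Wiberg bond order in the IAO basis, by charge the IAO charge.

Look at C2, O1 and H9. In the calculation, at 1% of the stretch of the path in which the bonds change, the electronic energy at B3LYP-D3(BJ)/def2-SVP in the gas phase is 1.7 kcal/mol above the complex of the two partners, with C2-O9 at 2.34 Å (bond order 0.14), O1-H9 at 1.76 Å (0.12), O9-H9 at 1.00 Å (0.75).

The path has a single stage. How high is the barrier for joining O9 to C2 and handing H9 to O1? The calculation gives a 3.0 kcal/mol barrier above the complex of the two partners, in electronic energy at B3LYP-D3(BJ)/def2-SVP in the gas phase. Beside it stands a 2.3 kcal/mol barrier above the complex of the two partners, in electronic energy at ωB97M-V/def2-TZVP//B3LYP-D3(BJ)/def2-SVP in the gas phase.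

Where on the path does the transition state for the transfer of H9 from O9 to O1 lie? The transition state is reached at 27% of the stretch of the path in which the bonds change.

How far have C2-O9, O1-H9 and O9-H9 come at that transition state? At the transition state the three forming and breaking bonds stand, on average, at 19% of their change in bond order; under 40% counts as early and over 60% as late, so it is early; the per cent of the stretch measures something else, the place on the way.

And how do the two bonds to H9 stand against each other there? At the transition state, O1-H9 and O9-H9 are about equally far along.

Do O1-H9 and O9-H9 change together or one after the other? Along the path O1-H9 and O9-H9 change together.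

Where along the stretch do the three bonds pass the middle of their change? C2-O9 reaches half of its change at 43% of the stretch of the path in which the bonds change, O1-H9 reaches half of its change at 45% of that stretch, and O9-H9 reaches half of its change at 46% of that stretch.

Now look again at C2, O1 and H9. On the computed path, at 98% of the stretch of the path in which the bonds change, the electronic energy at B3LYP-D3(BJ)/def2-SVP in the gas phase is 36.9 kcal/mol below the complex of the two partners, with C2-O9 at 1.41 Å (bond order 0.96), O1-H9 at 0.98 Å (0.80), O9-H9 at 1.86 Å (0.06).

At 98% of that stretch the path is not yet at its end: the energy there lies 4.1 kcal/mol above the minimum at the product end of the path. The step has a reaction energy of -41.0 kcal/mol between the minima at the two ends of the path, in electronic energy at B3LYP-D3(BJ)/def2-SVP in the gas phase.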